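Notes to self on the step `[NH:5]=[CH2:4].C[C:3]1=C[C:6]1(O)[OH:9]>>C/[C:3](=C/[C:6](O)=[O:9])[CH2:4][NH2:5]`.

Start with what the drawings show. The small partner `[CH2:4]=[NH:5]` is nothing but a carbon-nitrogen double bond, with a methylene end C4 and a nitrogen N5 that carries one hydrogen. The other partner `C[C:3]1=C[C:6]1(O)[OH:9]` is a three-membered carbon ring with one double bond inside it. C3 is one of the doubly bonded ring carbons and bears the methyl group. C6 is the saturated ring carbon and bears two hydroxyl groups, one of them O9 with the hydrogen H9. The product `C/C(=C/C(=O)O)CN` is an open chain with a carboxylic acid group at one end and an aminomethyl group at the other.

Bookkeeping of the bonds comes next. C4-C3 forms and N5-H9 forms. C6-C3 breaks, which opens the ring, and O9-H9 breaks. C6-O9 rises to a double bond and C4-N5 drops to a single bond. The reacting atoms C3, C4, N5, H9, O9 and C6 make a ring of six atoms at the transition state.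

What would one expect from the structures alone? The forecaster reasoned that opening the small ring and turning C6 into an acid carbon would give a large driving force. The transition state should therefore come early, it reasoned. The forecaster argued that the basic nitrogen would pull on H9, and that this pull would make the methylene end ready for C3. It expected H9 to leave O9 somewhat before it is bound to N5. The forecaster pictured two stages through a single transition state: carbon-carbon bonding and hydrogen transfer would come first, and ring opening with carbonyl formation would come afterwards. With ring opening and the new carbonyl helping, the barrier was expected to be low for a step of this kind.

Now the calculation, with the conventions up front. For the energies, what follows is electronic energy at B3LYP-D3(BJ)/def2-SVP in the gas phase wherever nothing else is named, with each barrier counted from the complex of the two partners. For the bond analysis, charges are IAO charges and bond orders are Wiberg bond orders in the IAO basis.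

Walking from the reactant end, the place to stop is the top of the profile, where the thing to look at is how the ring bond and the two bonds to H9 stand: at 38% of the stretch of the path in which the bonds change the electronic energy at B3LYP-D3(BJ)/def2-SVP in the gas phase is 24.3 kcal/mol above the complex of the two partners, with C4-C3 at 2.50 Å (bond order 0.21), N5-H9 at 1.43 Å (0.32), C6-C3 at 1.89 Å (0.48), O9-H9 at 1.09 Å (0.55). As the height of the step, this means a barrier of 24.3 kcal/mol in electronic energy above the complex of the two partners at B3LYP-D3(BJ)/def2-SVP in the gas phase. Single points on the same geometries give a barrier of 29.2 kcal/mol in electronic energy above the complex of the two partners at ωB97M-V/def2-TZVP//B3LYP-D3(BJ)/def2-SVP in the gas phase. On the height: the blind forecast of 18.0 kcal/mol for the barrier in electronic energy above the complex of the two partners at B3LYP-D3(BJ)/def2-SVP in the gas phase was 6.3 kcal/mol too low.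

Where does this point sit on the path? The blind forecast that the transition state would be early holds: judged by how far the bond changes have come, the transition state is early.

Next question for H9: how do its two bonds change relative to each other? Concerning that sequence, the forecast that O9-H9 would change before N5-H9 along the path does not hold: along the path O9-H9 and N5-H9 change together.

Then the overall form of the path. The forecast that the path would run in two stages does not hold: the path runs in one stage.

Finally the product end, where the thing to check is the new carbon-carbon contact and what remains of the old ring bond: at 99% of the stretch of the path in which the bonds change the electronic energy at B3LYP-D3(BJ)/def2-SVP in the gas phase is 33.6 kcal/mol below the complex of the two partners, with C4-C3 at 1.85 Å (bond order 0.85), N5-H9 at 1.02 Å (0.88), C6-C3 at 2.23 Å (0.04), O9-H9 at 1.92 Å (0.04).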